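`[cH:5]1sc2[c:8]([c:7]1-[c:2]1[c:6](ncc[cH:4]1)[CH3:9])[cH:3]c(COc1ccc([C@@H](C#CC)Cc3[nH]nnn3)cc1)cc2`

We begin at C2-C7, the bond that joins a pyridine ring to the thiophene ring of a benzothiophene, and we put the whole molecule on the board with its atoms labelled: `[cH:5]1sc2[c:8]([c:7]1-[c:2]1[c:6](ncc[cH:4]1)[CH3:9])[cH:3]c(COc1ccc([C@@H](C#CC)Cc3[nH]nnn3)cc1)cc2`. The step is the passage of two linked aromatic rings through a common plane. Out on the benzene ring of the benzothiophene, an ether link leads to a second benzene ring, and that ring carries the stereocentre with its propynyl group and its tetrazole side chain. All of that rides along while the pyridine ring turns. Around C2-C7, C8 belongs to a fused ring, C5 bears a hydrogen, C6 bears a methyl group and C4 bears a hydrogen. In the flat form C6 lines up with C5, and C4 with C8. We now know which atoms meet, and we know where the path comes from. Behind the energies and coordinates stands OrbMol v2, which is a neural network potential.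

The forecaster looked only at the drawing and reasoned its way toward a barrier. It judged this arrangement the easier of the flat forms, since the thiophene ring splayed its outer bonds and left the methyl group extra room against H5, whereas putting the methyl group against H3 was going to cost far more. Even so, it saw real clashes at the top: the methyl group against H5, much like a somewhat relieved ortho-methylbiaryl, and H4 against H3 as a peri-type hydrogen contact. It allowed the molecule to ease these by splaying the bonds at C2 and C7, bending a little out of plane and rotating the methyl group until H9 straddled the contact. It counted the conjugation lost at the twisted minimum as a partial offset, though only a slight one, as these rings coupled weakly. It set the ether arm and the tetrazole side chain aside as bystanders, and it pictured the starting rings as strongly twisted but short of perpendicular.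

Now we go back to the board and walk the path one coordinate at a time. The potential was built to copy ωB97M-V/def2-TZVPD. We start with the coordinate the whole motion is built on. The twist of one ring against the other goes from about 70° in the starting form to 1° at the top of the barrier and to about 65° in the final form. The guess of 66° for the twist at the start was about 4° too narrow. At the top of the barrier the torsion angle C6-C2-C7-C8 comes to -179°. We also keep an eye on the geometry around the axle. At the top of the barrier C2-C7 reads 1.50 Å; it is 1.48 Å in the starting form and 1.48 Å in the final form. The angle C6-C2-C7 runs from 122° in the starting form to 125° at the top of the barrier and to 122° in the final form. Now we look at each edge of the molecule in turn, naming the hydrogens after the labelled carbons that bear them. On the edge where C6 faces C5, the closest contact at the top of the barrier is H9···H5 at 1.96 Å. On the edge where C4 faces C8, the closest contact at the top of the barrier is H4···H3 at 1.64 Å. With the geometry on the board, we add the energy scale. Barriers count from the starting minimum, in gas-phase electronic energy. The path climbs to a barrier of 11.3 kcal/mol. The path was followed from a single starting conformer. The end lies at 0.1 kcal/mol against the start, which counts as level. A second flat form, C6 beside C8, was left out. We finish by setting the forecast beside the energy. On the barrier the forecaster gave 8.0 kcal/mol, which is 3.3 kcal/mol too low.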